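In `c1ccc(-[c:1]2[n:10][cH:3][cH:6][n:8][n:7]2)cc1.C1[CH:9]=[CH:11]1>>c1ccc([C@@:1]23[N:10]=[CH:3][C@@H:6]([N:8]=[N:7]2)[C@@H:11]2C[C@H:9]32)cc1` two bonds have to be made, C1-C9 and C6-C11. The partners as drawn are a six-membered ring holding three nitrogen atoms and carrying a phenyl group, and a three-membered ring holding one carbon-carbon double bond. In the product C1 is bonded to the phenyl group, N7, N10 and C9, and C6 to N8, C3 and C11. C9-C11 drops to a single bond. C1-N7, C1-N10, N8-C6 and C3-C6 each drop to a single bond, while N7-N8 and N10-C3 each rise to a double bond. The step drawn here, read from left to right, is a Diels-Alder reaction of an azine with an alkene. How high is the saddle point between these structures, how does that height depend on the kind of energy, and from which zero is it counted?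

For the heights that now enter, barriers are counted from the separated molecules; unless something else is named they are given in electronic energy, in the gas phase, at ωB97M-V/def2-TZVP//B3LYP-D3(BJ)/def2-SVP. The calculation places the saddle point at a 10.5 kcal/mol barrier in electronic energy above the separated molecules at ωB97M-V/def2-TZVP//B3LYP-D3(BJ)/def2-SVP in the gas phase. Zero-point energy is the vibrational energy that a molecule retains even in its lowest vibrational state. With this term included, the step has a 12.0 kcal/mol barrier in electronic energy with zero-point energy above the separated molecules at ωB97M-V/def2-TZVP//B3LYP-D3(BJ)/def2-SVP in the gas phase. Passing to enthalpy, the step has an 11.0 kcal/mol barrier in enthalpy above the separated molecules at ωB97M-V/def2-TZVP//B3LYP-D3(BJ)/def2-SVP in the gas phase. The free energy comes next, and the harmonic treatment gives a 24.7 kcal/mol barrier in free energy (harmonic, 1 atm) above the separated molecules at ωB97M-V/def2-TZVP//B3LYP-D3(BJ)/def2-SVP in the gas phase. Going from electronic energy to free energy (harmonic, 1 atm) at B3LYP-D3(BJ)/def2-SVP in the gas phase raises the barrier, counted from the separated molecules, by 14.2 kcal/mol. With the low modes treated after Grimme, the count gives a 24.9 kcal/mol barrier in free energy (low modes after Grimme, 1 atm) above the separated molecules at ωB97M-V/def2-TZVP//B3LYP-D3(BJ)/def2-SVP in the gas phase. A change of standard state gives a 22.8 kcal/mol barrier in free energy (harmonic, 1 M) above the separated molecules at ωB97M-V/def2-TZVP//B3LYP-D3(BJ)/def2-SVP in the gas phase. The same change in the Grimme treatment gives a 23.0 kcal/mol barrier in free energy (low modes after Grimme, 1 M) above the separated molecules at ωB97M-V/def2-TZVP//B3LYP-D3(BJ)/def2-SVP in the gas phase.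

All of these heights start from the separated molecules. The two partners also form a complex, and this minimum offers a second zero. Counted from it, the step has a 15.2 kcal/mol barrier in electronic energy above the complex of the two partners at ωB97M-V/def2-TZVP//B3LYP-D3(BJ)/def2-SVP in the gas phase. The free energy from the same zero gives a 19.1 kcal/mol barrier in free energy (harmonic, 1 atm) above the complex of the two partners at ωB97M-V/def2-TZVP//B3LYP-D3(BJ)/def2-SVP in the gas phase. Counted from the complex of the two partners the barrier in electronic energy at B3LYP-D3(BJ)/def2-SVP in the gas phase is 6.1 kcal/mol higher than counted from the separated molecules. Keep basis-set superposition in mind: with a double-zeta basis, partners that sit close use each other's basis functions, so the complex and the saddle point both come out a few kcal/mol too low relative to the separated molecules.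

Where does the step lead? The path has a -34.6 kcal/mol reaction energy in electronic energy between the minima at the two ends of the path at ωB97M-V/def2-TZVP//B3LYP-D3(BJ)/def2-SVP in the gas phase. It also has a -27.5 kcal/mol reaction energy in electronic energy between the minima at the two ends of the path at B3LYP-D3(BJ)/def2-SVP in the gas phase.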